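`C[C:2]1(C)[O:3][CH:4]=[C:9]1c1ccccc1F`

One group separates the two reactions: the substituent on C9 is a 2-fluorophenyl group in one reactant and a propanoyl group in the other. Nothing else differs. Drawn with labels, the 2-fluorophenyl reaction is `C[C:2]1(C)[O:3][CH:4]=[C:9]1c1ccccc1F>>C[C:2](C)=[C:9](c1ccccc1F)[CH:4]=[O:3]`, and the propanoyl reaction is `CCC(=O)[C:9]1=[CH:4][O:3][C:2]1(C)C>>CCC(=O)[C:9]([CH:4]=[O:3])=[C:2](C)C`. Each reactant is a four-membered ring of three carbons and one oxygen. C2 carries two methyl groups, C4 carries one hydrogen, and C9 carries the varied group, attached through a phenyl ring carbon in one case and through a carbonyl carbon in the other. O3-C2 breaks, and the ring opens. O3-C4 rises to a double bond, C9-C2 rises to a double bond, and C4-C9 drops to a single bond. C9 stands next to C2, an end of the breaking bond, and is itself an end of two bonds whose order changes.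

What does this exchange on C9 do to the barrier? How long is O3-C2 at each transition state, where does each saddle point stand on its path, and where does each step end? For the energies, energies are given in electronic energy at ωB97M-V/def2-TZVP//B3LYP-D3(BJ)/def2-SVP in the gas phase and a barrier is counted from the reactant at its lowest located minimum, unless something else is named. In the calculation, from the propanoyl member to the 2-fluorophenyl member the barrier in electronic energy above the reactant at its lowest located minimum at ωB97M-V/def2-TZVP//B3LYP-D3(BJ)/def2-SVP in the gas phase goes up by 4.4 kcal/mol, from 23.5 kcal/mol to 27.9 kcal/mol.

For the changes along the path, the bond orders are of Wiberg's kind, in the IAO basis, at B3LYP-D3(BJ)/def2-SVP. The breaking bond is the one to examine at the two saddle points. The optimised structures show an O3-C2 distance of 2.10 Å at the transition state of the 2-fluorophenyl member, beside an O3-C2 distance of 2.13 Å at the transition state of the propanoyl member. Where does each saddle point stand between its reactant and its product? The transition state of the 2-fluorophenyl member is central, and the transition state of the propanoyl member is late.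

Each product keeps the varied group on C9, now doubly bonded to C2 with its two methyl groups, beside an aldehyde group made of C4 and O3. Where does each step end relative to its reactant? The reaction energy in electronic energy between the reactant and the product, each at its lowest located minimum at ωB97M-V/def2-TZVP//B3LYP-D3(BJ)/def2-SVP in the gas phase for the 2-fluorophenyl member, -15.8 kcal/mol, is lower than that for the propanoyl member, -12.9 kcal/mol. For the two barriers at the level of the geometries, the barrier in electronic energy above the reactant at its lowest located minimum at B3LYP-D3(BJ)/def2-SVP in the gas phase for the propanoyl member, 19.7 kcal/mol, is lower than that for the 2-fluorophenyl member, 23.8 kcal/mol.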